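`CC(C)(C)[N:4]=[N+:1]=[N-:9].COC[CH:5]=[CH2:6]>>COC[C@H:5]1[N:9]=[N:1][N:4](C(C)(C)C)[CH2:6]1`

`C=C[N:4]=[N+:1]=[N-:9].COC[CH:5]=[CH2:6]>>C=C[N:4]1[N:1]=[N:9][C@H:5](COC)[CH2:6]1`

The two reactions shown share their class: either one, taken from left to right as drawn, is a 1,3-dipolar cycloaddition of an azide to an alkene.

Both the tert-butyl member and the vinyl member take the same alkene, whose C5 carries a methoxymethyl group and whose C6 is a methylene end, and the same three-nitrogen chain N4, N1, N9. On the left-hand side of each reaction stand two separate molecules, the azide and the alkene; in the azide, N1 carries a formal positive charge and N9 a formal negative one. On the right-hand side stands a single molecule, a five-membered ring built from N4, N1, N9, C5 and C6, with those formal charges gone. For both members, the right-hand side has two bonds that the left-hand side lacks: N4-C6 forms, and N9-C5 forms. Two drawn double bonds are gone: N4-N1 drops to a single bond, and C6-C5 drops to a single bond. The one group that is changed is the substituent on N4, tert-butyl in the tert-butyl member and vinyl in the vinyl member. On the left-hand side it stands on the azide's end nitrogen N4. On the right-hand side it stands on the ring nitrogen N4, the atom bonded to N1 and to C6. On each side, then, the group is attached directly to an atom whose bonds change.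

Neither the level nor the medium changes: each number is a reaction energy at B3LYP-D3(BJ)/def2-SVP in the gas phase; two reaction energies within 1.0 kcal/mol of each other are too close to call; otherwise the more negative one is named as the lower; either member's reaction energy is a difference between the separate, relaxed molecules of the two sides: right-hand side less left-hand side; reactants and products keep the structures optimised at B3LYP-D3(BJ)/def2-SVP, where their harmonic frequencies are computed as well; each free energy is that of ideal gases at 1 atm and 298.15 K; both reactions join two molecules into one; the entropy lost with the free motion of two molecules enters only the free energy, with a plus sign. The tert-butyl member has a reaction energy of -28.3 kcal/mol in electronic energy, the vinyl member one of -33.1 kcal/mol; the vinyl member's reaction energy is the lower of the two, by 4.8 kcal/mol. In free energy the reaction energy of the tert-butyl member is -10.3 kcal/mol and that of the vinyl member -15.7 kcal/mol: a difference of 5.4 kcal/mol, and the vinyl member lies lower. The difference, the vinyl member's reaction energy less the tert-butyl member's, is what a formal exchange would cost or give: the vinyl member's reaction forwards together with the tert-butyl member's backwards. On going from electronic energy to free energy the reaction energy of the tert-butyl member shifts by +18.0 kcal/mol, the one of the vinyl member by +17.4 kcal/mol; the difference between the two changes by 0.6 kcal/mol, from -4.8 kcal/mol to -5.4 kcal/mol. From 505 reactions of this class 490 pairs were formed and counted: by size, reaction energies shift by 17.6 kcal/mol in the median and differences change by 0.4 kcal/mol; eight in ten differences change by no more than 0.7 kcal/mol; a lower member can be named in electronic energy in 350 pairs: in free energy the same member is lower in 320, the other in 1, and the call is too close in 29; this pair is part of that count. For one more pair from the class, estimate the difference in free energy by the one in electronic energy; eight times out of ten the two lie within 0.7 kcal/mol; the ranking is kept in 320 of 350 ranked pairs; for a single reaction energy the median shift is 17.6 kcal/mol, two times the difference's 0.4 kcal/mol or more; whether the harmonic treatment is right in itself, these counts do not say. For this pair the rule is off by 0.6 kcal/mol, a miss within the 0.7 kcal/mol that covers eight pairs in ten; the vinyl member stays the lower member, in electronic energy and in free energy.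

How often such an estimate holds was counted on some computed cases of the class; for further cases it may hold less often.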